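`CC(C)(c1ccc(F)cc1)[C:3]#[CH:1].C[S:7][OH:5]`

C3 of the alkyne carries a carbon that bears two methyl groups and a para-fluorophenyl ring, while C1, at the terminal end of the triple bond, carries one hydrogen: `CC(C)(c1ccc(F)cc1)[C:3]#[CH:1]`. In the sulfenic acid `C[S:7][OH:5]`, S7 carries a methyl group and O5, and O5 carries H5. The product as drawn is `CC(C)(c1ccc(F)cc1)/[CH:3]=[CH:1]/[S@:7](C)=[O:5]`. The step drawn here, read from left to right, is a syn addition of a sulfenic acid to an alkyne over five centres, giving the vinyl sulfoxide.

Two bonds form and one breaks. The five centres are C3, C1, S7, O5 and H5. C1-S7 is a new bond that joins the sulfur of the acid to the terminal alkyne carbon. C3-H5 is a new bond at the inner alkyne carbon, and O5-H5 breaks, as H5 passes from O5 to C3. C3-C1, a triple bond in the alkyne, is a double bond in the product. C1 bears S7 and its own hydrogen at that double bond, and C3 bears the former H5 and the carbon with the two methyl groups. S7 and that carbon are drawn on opposite sides of the double bond, with H5 on the same side as S7. S7 has two neighbours in the acid and three in the product, namely C1, O5 and the methyl carbon. The sulfur-oxygen link is drawn single in the acid and double in the product, which is drawn with one configuration at S7.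

Barriers are heights above the separated molecules; the geometries are those optimised in the gas phase, and a solvent model enters by single-point energies on them; the barriers told here are electronic energies, all at B3LYP-D3(BJ)/def2-SVP. This step's barrier stands at 9.1 kcal/mol in the gas phase and at 10.6 kcal/mol in a conductor-like polarizable continuum model of toluene, a shift of +1.5 kcal/mol with the change of medium. Taking the 338 counted steps of the class together, the median shift of the barrier is +1.8 kcal/mol; eight of ten lie between +1.4 kcal/mol and +2.1 kcal/mol; this step belongs to those counted and lies within that span. Should a further step of the class come up, the barrier in the conductor-like model of toluene is estimated as the one in the gas phase plus 1.8 kcal/mol; the margin that goes with the estimate is 0.4 kcal/mol, the farthest that the span runs from its median; the margin tells how well the one medium's barrier can stand in for the other's, nothing on the continuum model's accuracy. Carried out on this step, the rule gives 9.1 kcal/mol plus 1.8 kcal/mol, that is 10.9 kcal/mol, and the calculation in the conductor-like model of toluene has 10.6 kcal/mol, and that leaves 0.3 kcal/mol, inside the margin; without the 1.8 kcal/mol of the rule the gap is 1.5 kcal/mol.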